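Start with the groups around the reacting atoms, and take the reaction as drawn: `COC[C:4]1=[C:1](C)[CH2:5][N:6]=[N:8][CH2:9]1>>COC[C:4]([C:1](C)=[CH2:5])=[CH2:9].[N:6]#[N:8]`. The step drawn here, read from left to right, is a retro-Diels-Alder loss of dinitrogen from a 3,6-dihydropyridazine to a diene. What are you looking at on the left? The reactant `COC[C:4]1=[C:1](C)[CH2:5][N:6]=[N:8][CH2:9]1` is a six-membered ring of four carbons and two nitrogens. Which atoms carry what? C5 and C9 are methylene carbons, each bonded to one ring nitrogen, C5 to N6 and C9 to N8, and N6 is double-bonded to N8. C5 is also bonded to C1, and C9 to C4, and C1-C4 is the carbon-carbon double bond of the ring. C1 carries a methyl group and C4 a methoxymethyl group, whose ether oxygen bears a methyl group of its own. And on the right? You find two molecules: the open-chain diene `[CH2:5]=[C:1](C)[C:4](=[CH2:9])COC` and dinitrogen, `[N:6]#[N:8]`. What has to change? C5-N6 breaks and C9-N8 breaks, and no bond joins nitrogen to carbon on the product side. C5-C1 rises to a double bond, and C4-C9 rises to a double bond. C1-C4 drops to a single bond, the link between the two new double bonds. N8-N6 rises to a triple bond. C5 and C9 are the two methylene ends of the diene. All energies are electronic energies in the gas phase; only the level of the energy changes: the geometries are those of B3LYP-D3(BJ)/def2-SVP; by reaction energy is meant the difference between the separate, relaxed molecules of the two sides. This step's reaction energy is -36.4 kcal/mol at M06-2X/def2-TZVP and -35.1 kcal/mol at ωB97M-V/def2-TZVP: a shift of +1.3 kcal/mol. For this class (345 counted steps), the median shift is +1.1 kcal/mol, with eight of ten between +0.6 kcal/mol and +1.8 kcal/mol; this step is among those counted and lies inside that span. As to a further step of the class, the estimate of the reaction energy at ωB97M-V/def2-TZVP is the value at M06-2X/def2-TZVP plus 1.1 kcal/mol; the margin is 0.7 kcal/mol, as far as that span reaches from the median; such a margin covers the move from one level to the other and says nothing of the error left at the second. Worked on this step, -36.4 kcal/mol plus 1.1 kcal/mol makes -35.3 kcal/mol, where ωB97M-V/def2-TZVP gives -35.1 kcal/mol; 0.2 kcal/mol apart, inside the margin.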